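Which bonds have to be made and broken, label by label, in the reaction `O=[C:9]1[CH2:3][C:6](c2ccccn2)=[C:8](C(F)(F)F)[CH2:2][O:1]1>>O=[C:9]=[O:1].FC(F)(F)[C:8]([C:6](c1ccccn1)=[CH2:3])=[CH2:2]`?

The step drawn here, read from left to right, is a retro-hetero-Diels-Alder loss of carbon dioxide from a 3,6-dihydro-2-pyranone to a diene.

C3-C9 and C2-O1 break. No bond forms between atoms that stand apart in the reactant; every other change lies in a bond already present.

What is the reactant? It is a six-membered ring of one oxygen and five carbons, with the atoms in the sequence O1, C9, C3, C6, C8, C2. C9 carries the carbonyl oxygen and is bonded to the ring oxygen O1, which makes the ring a cyclic ester. The one carbon-carbon double bond of the ring lies between C6 and C8.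

What sits at the reacting atoms? C3 and C2 are methylene carbons. C6 bears a pyridine ring, joined through the ring carbon next to its nitrogen. C8 bears a trifluoromethyl group.

What becomes of C9 and O1? They leave with the carbonyl oxygen as carbon dioxide, and O1-C9 rises to a double bond.

What becomes of the four remaining ring carbons? They form the open chain of the diene, with C3 and C2 at its ends. C3-C6 rises to a double bond, C8-C2 rises to a double bond, and C6-C8 drops to a single bond.

The structures are the gas-phase ones throughout, and a solvent model is laid on them in single-point calculations; the barriers told here are electronic energies, all at B3LYP-D3(BJ)/def2-SVP; the zero of every barrier is the reactant at its lowest located minimum.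

In the gas phase this step's barrier is 40.5 kcal/mol; in a conductor-like polarizable continuum model of toluene it is 39.4 kcal/mol, and the shift is -1.1 kcal/mol.

In the class as counted, 493 steps, the barrier shifts by a median of -1.2 kcal/mol, in eight of ten steps by -2.2 kcal/mol to -0.4 kcal/mol; this step, itself counted, lies within that span.

Should a further step of the class come up, to get the barrier in the conductor-like model of toluene, take 1.2 kcal/mol off the one in the gas phase, the margin being 1.0 kcal/mol, the span's greatest distance from the median; such a margin leaves the continuum model's own error aside; at 1.0 kcal/mol the margin is over half of the median's 1.2 kcal/mol: the rule says which way the barrier shifts rather than how far.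

On the present step 40.5 kcal/mol less 1.2 kcal/mol comes out at 39.3 kcal/mol; in the conductor-like model of toluene the calculation finds 39.4 kcal/mol, a distance of 0.1 kcal/mol, inside the margin; with nothing taken off the gap would be 1.1 kcal/mol.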